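Where, on the path from the open chain to the ring, does the transition state of this step lie? The step in question is `N#C[C-:5]([N+:3](c1ccccc1)=[CH2:6])[C:1](C(F)(F)F)=[O:2]>>N#C[C:5]1=[C:1](C(F)(F)F)[O:2][CH2:6][N:3]1c1ccccc1`. As drawn, from left to right, this step is a ring closure of an acyl azomethine ylide to a 4-oxazoline.

On the left, C5 carries the formal negative charge and N3 the formal positive charge. C5 bears the cyano group and is joined to both N3 and C1. N3 bears the phenyl group and is double-bonded to the methylene end, C6. C1 bears the trifluoromethyl group and is double-bonded to O2. On the right stands a five-membered ring. Its atoms are C5, C1, O2, C6 and N3, in that order around the ring. The bond that forms is C6-O2, and as drawn no bond breaks. In the same step, C1-O2 drops to a single bond, N3-C6 drops to a single bond and C5-C1 rises to a double bond.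

In the discussion of this case, charges are IAO charges and bond orders are Wiberg bond orders in the IAO basis, at B3LYP-D3(BJ)/def2-SVP. How long is the forming bond at the saddle point, and how much of its bond order is present there? The optimised structure has a C6-O2 distance of 2.04 Å at the transition state, and the path ends with a C6-O2 distance of 1.45 Å at the product end of the path. The same bond has a C6-O2 bond order of 0.36 at the transition state, and C6-O2 has covered 32% of the way to its product bond order.

What have the neighbouring bonds reached by then? The saddle point has a C5-C1 bond order of 1.40, an N3-C6 bond order of 1.46 and a C1-O2 bond order of 1.44. Along the path the bonds change in one stage.

Which end of the new bond changes its charge on the way there? The calculation places C6 with a charge of -0.17 e at the reactant end of the path, and then C6 with a charge of -0.01 e at the transition state. Beside these stand O2 with a charge of -0.44 e at the reactant end of the path and O2 with a charge of -0.43 e at the transition state. To return to the opening question, this is an early transition state.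

How high is the climb to this point? For the energies, here the level is ωB97M-V/def2-TZVP//B3LYP-D3(BJ)/def2-SVP in the gas phase, energies are told in electronic energy and a barrier is measured from the minimum at the reactant end of the path, save where something else is named. The calculation gives a barrier of 8.0 kcal/mol at ωB97M-V/def2-TZVP//B3LYP-D3(BJ)/def2-SVP in the gas phase, in electronic energy, above the minimum at the reactant end of the path.

Where does the step end? The path closes with a reaction energy of -8.8 kcal/mol at ωB97M-V/def2-TZVP//B3LYP-D3(BJ)/def2-SVP in the gas phase, in electronic energy, between the minima at the two ends of the path.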